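`FC(F)(F)[C:8]1=[CH:7][C@@H:4](C2CC2)[O:1]1>>FC(F)(F)[C:8](/[CH:7]=[CH:4]/C1CC1)=[O:1]`

`N#Cc1cccc([C@H:4]2[CH:7]=[C:8](C(F)(F)F)[O:1]2)c1>>N#Cc1cccc(/[CH:4]=[CH:7]/[C:8](C(F)(F)F)=[O:1])c1`

Taken from left to right as drawn, the one reaction is a four-electron ring opening of a 2H-oxete and so is the other.

One group separates the two: on C4 the cyclopropyl member carries a cyclopropyl group, and the 3-cyanophenyl member carries a 3-cyanophenyl group. On the left-hand side of each reaction stands a four-membered ring of one oxygen and three carbons. Going round it: O1, C4, C7, C8. C4 is the saturated ring carbon, a stereocentre with one hydrogen and the varied group, and C8 carries the trifluoromethyl group. On the right-hand side of each stands an open chain, a trifluoromethyl enone, with C8 as the ketone carbon and O1 as its oxygen, then C7, then C4 at the alkene end.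

The bond changes are the same in both members. O1-C4 breaks, and the ring is gone. O1-C8 rises to a double bond, C7-C4 rises to a double bond, and C8-C7 drops to a single bond. The right-hand alkene is drawn trans, and C4 is a stereocentre no longer.

The varied group sits directly on an atom whose bonds change, on both sides. On the left, it stands on the carbon that carries O1; on the right, it stands on the C4 end of the alkene, next to C7. The cyclopropyl group joins C4 through one of its ring carbons. The 3-cyanophenyl group also joins C4 through a ring carbon, and its cyano group sits further off, meta to that carbon.

The reaction energies compared are electronic ones, for the gas phase; the same structures, those optimised at B3LYP-D3(BJ)/def2-SVP, are used at both levels; two reaction energies within 1.0 kcal/mol of each other are too close to call; otherwise the more negative one is named as the lower; both reaction energies are defined alike: the difference between the reactant and the product, each at its lowest located minimum, with the left-hand side subtracted.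

At B3LYP-D3(BJ)/def2-SVP the reaction energy of the cyclopropyl member is -30.8 kcal/mol and that of the 3-cyanophenyl member -32.1 kcal/mol; the difference comes to 1.3 kcal/mol, and the lower value belongs to the 3-cyanophenyl member.

Taken at B3LYP-D3(BJ)/def2-TZVP, the reaction energy is -31.8 kcal/mol in the cyclopropyl member's case and -32.8 kcal/mol in the 3-cyanophenyl member's; the two differ by 1.0 kcal/mol: too close to call.

Run the 3-cyanophenyl member's reaction forwards and the cyclopropyl member's backwards, on paper: the energy of that exchange is the 3-cyanophenyl member's reaction energy less the cyclopropyl member's.

The step from B3LYP-D3(BJ)/def2-SVP to B3LYP-D3(BJ)/def2-TZVP changes the reaction energy of the cyclopropyl member by -1.0 kcal/mol and that of the 3-cyanophenyl member by -0.7 kcal/mol; the difference was -1.3 kcal/mol and becomes -1.0 kcal/mol: a change of 0.3 kcal/mol.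

For this class the count runs over 368 pairs, which draw on 264 reactions: a pair's difference changes by a median of 0.6 kcal/mol, against 0.9 kcal/mol for a reaction energy alone, both as sizes; in eight pairs out of ten the change is 1.2 kcal/mol or less; ranking is possible at B3LYP-D3(BJ)/def2-SVP for 303 pairs: at B3LYP-D3(BJ)/def2-TZVP the ranking comes out the same in 286, opposite in none, too close to call in 17; that count includes this pair.

For one more pair from the class, take the difference at B3LYP-D3(BJ)/def2-TZVP to be its value at B3LYP-D3(BJ)/def2-SVP: within 1.2 kcal/mol of that value eight times out of ten; the lower member stays the lower in 286 of 303 pairs that can be ranked; one reaction energy alone shifts by 0.9 kcal/mol in the median, more than the 0.6 kcal/mol of a difference but short of double; what is measured is the change of level, not the error of either level.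

This pair: a change of 0.3 kcal/mol in the difference, within the 1.2 kcal/mol that covers eight pairs in ten; at B3LYP-D3(BJ)/def2-SVP the lower reaction energy belongs to the 3-cyanophenyl member; at B3LYP-D3(BJ)/def2-TZVP the call is too close.

How often such an estimate holds was counted on some computed cases of the class; for further cases it may hold less often.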